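`COC(=O)C[C:6]#[N+:2][S-:1].NC(=O)[CH:7]=[CH2:9]`

One position varies in this series, the group on C7 of the alkene, and four groups are tried there: carbamoyl in `C=CC(N)=O`, oxazol-2-yl in `C=Cc1ncco1`, methoxycarbonyl in `C=CC(=O)OC` and formyl in `C=CC=O`. Before any number is worth asking for, one has to know what stays put. The other reactant is shared by all four, `COC(=O)C[C:6]#[N+:2][S-:1]`: a chain in which C6 is triple-bonded to N2, with a formal positive charge on N2 and a formal negative charge on S1 at its end.

What has to happen to these atoms? The carbamoyl case serves as the drawn example, `COC(=O)C[C:6]#[N+:2][S-:1].NC(=O)[CH:7]=[CH2:9]>>COC(=O)C[C:6]1=[N:2][S:1][C@H:7](C(N)=O)[CH2:9]1`, and the other three change in the same places. Two bonds form, C6-C9 and S1-C7. No bond is drawn as breaking. C9-C7 drops to a single bond, and C6-N2, triple in the reactant, stands double in the product. The product `COC(=O)C[C:6]1=[N:2][S:1][C@H:7](C(N)=O)[CH2:9]1` carries a five-membered ring. Read round from S1, that ring runs through N2, C6, C9 and C7 and back to S1.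

Where, then, does the variation sit? The group hangs directly on C7, the carbon that takes the new bond to S1. C9, at the other end of the alkene, is a bare methylene end, and it is C9 that meets C6. Every group therefore stands on a reacting atom, and always on the same one. The groups can be sorted as drawn by the atom that joins them to C7. In three members that atom is a carbonyl carbon: carbamoyl has a nitrogen on it, methoxycarbonyl a methoxy oxygen, formyl a hydrogen. The oxazol-2-yl group stands apart, being itself a five-membered ring. Its point of attachment is a ring carbon between the ring's oxygen and nitrogen.

That sorting raises questions that only numbers can settle. How high is the barrier for each group? Does the division as drawn show up in it? And which other quantity shifts from member to member? Each of these needs its own check, and an energy needs its convention stated. The level is ωB97M-V/def2-TZVP//B3LYP-D3(BJ)/def2-SVP in the gas phase and the energies are given in electronic energy, unless something else is named; a barrier is counted from the separated molecules.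

The two kinds of group can be set side by side, and the barrier in electronic energy above the separated molecules at ωB97M-V/def2-TZVP//B3LYP-D3(BJ)/def2-SVP in the gas phase for the oxazol-2-yl member, 5.4 kcal/mol, is higher than that for the carbamoyl member, 4.1 kcal/mol. The remaining pair, both carbonyl groups, needs a look of its own: the barrier in electronic energy above the separated molecules at ωB97M-V/def2-TZVP//B3LYP-D3(BJ)/def2-SVP in the gas phase for the methoxycarbonyl member, 4.3 kcal/mol, and that for the formyl member, 4.4 kcal/mol, are about the same. The series spans a range of 1.3 kcal/mol between the lowest and the highest value of the barrier in electronic energy above the separated molecules at ωB97M-V/def2-TZVP//B3LYP-D3(BJ)/def2-SVP in the gas phase in the series.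

A sceptic now takes the other quantities one at a time, beginning with the energy of the whole step. What does each product lie at, relative to its reactants? The closure to `COC(=O)CC1=NS[C@H](C(N)=O)C1` comes with a reaction energy of -55.2 kcal/mol in electronic energy between the separate, relaxed molecules of the two sides at ωB97M-V/def2-TZVP//B3LYP-D3(BJ)/def2-SVP in the gas phase for the carbamoyl member. Formation of `COC(=O)CC1=NS[C@H](c2ncco2)C1` comes with a reaction energy of -53.6 kcal/mol in electronic energy between the separate, relaxed molecules of the two sides at ωB97M-V/def2-TZVP//B3LYP-D3(BJ)/def2-SVP in the gas phase for the oxazol-2-yl member. For `COC(=O)CC1=NS[C@@H](C(=O)OC)C1` the calculation has a reaction energy of -54.5 kcal/mol in electronic energy between the separate, relaxed molecules of the two sides at ωB97M-V/def2-TZVP//B3LYP-D3(BJ)/def2-SVP in the gas phase for the methoxycarbonyl member. The ring `COC(=O)CC1=NS[C@H](C=O)C1` stands at a reaction energy of -54.3 kcal/mol in electronic energy between the separate, relaxed molecules of the two sides at ωB97M-V/def2-TZVP//B3LYP-D3(BJ)/def2-SVP in the gas phase for the formyl member.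

Does the geometry at the saddle point shift with the group? The bond to ask about next is S1-C7, the one that forms at the carbon bearing the group. In rising order of the length of S1-C7 at the transition state: the methoxycarbonyl member, 2.83 Å, and the carbamoyl member, 2.84 Å, and the formyl member, 2.86 Å, about the same; the oxazol-2-yl member, 2.91 Å.

And what of the other new bond, at the methylene end? The optimised structures have C6-C9 measuring 2.19 Å at the transition state of the carbamoyl member and C6-C9 measuring 2.19 Å at the transition state of the oxazol-2-yl member. The two remaining structures have C6-C9 measuring 2.21 Å at the transition state of the methoxycarbonyl member and C6-C9 measuring 2.22 Å at the transition state of the formyl member.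

Distances are one measure of a forming bond, and bond orders are another. Bond orders are Wiberg bond orders in the IAO basis, at B3LYP-D3(BJ)/def2-SVP. How far have the new bonds come by the top of the barrier? On average the two forming bonds stand at 26% of their change in bond order at the transition state of the carbamoyl member, and on average the two forming bonds stand at 25% of their change in bond order at the transition state of the oxazol-2-yl member. On average the two forming bonds stand at 25% of their change in bond order at the transition state of the methoxycarbonyl member, and on average the two forming bonds stand at 23% of their change in bond order at the transition state of the formyl member. Where does that place the saddle point on the path? The transition state is early in all four members.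

One question remains for the careful reader: how evenly do the two new bonds share the change? The calculation arrives at a synchronicity of 0.84 at the transition state of the carbamoyl member and a synchronicity of 0.80 at the transition state of the oxazol-2-yl member. The two remaining members come to a synchronicity of 0.85 at the transition state of the methoxycarbonyl member and a synchronicity of 0.79 at the transition state of the formyl member.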